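How far does the barrier of this step differ from one level of theory to the next?

Let us begin with the structures as drawn: `C[C@]1(c2ccccc2)C[C@@H:5]2[CH:9]=[CH:4][C@H:7]1[C:3](=O)[O:1]2>>O=[C:3]=[O:1].C[C@]1(c2ccccc2)C[CH:5]=[CH:9][CH:4]=[CH:7]1`. On the left, C7 carries the carbonyl carbon C3 and stands next to the ring carbon that bears a methyl group and a phenyl group. C5 carries the ring oxygen O1 and stands next to a methylene group. C4 and C9 share a double bond and link C7 to C5 along one side of a six-membered carbon ring, and C3 and O1 link the same two atoms across that ring.

As drawn, from left to right, this step is a retro-Diels-Alder loss of carbon dioxide from the bicyclic adduct of a 2-pyrone and an alkene.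

Reading the right side against the left, C7-C3 breaks and C5-O1 breaks. C4-C9 drops to a single bond, C7-C4 and C9-C5 each rise to a double bond, and O1-C3 rises to a double bond in the carbon dioxide. The methyl and phenyl groups stay on their ring carbon.

How high is the saddle point between these two sides? And what number does each level give for it?

The saddle point and the minima on both sides were optimised at B3LYP-D3(BJ)/def2-SVP, and each other level here is a single point on those geometries. Unless the sentence names something else, read every energy as electronic energy at B3LYP-D3(BJ)/def2-SVP in the gas phase and every barrier as measured from the reactant at its lowest located minimum.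

Start with the level of the geometry. The calculation gives a barrier of 31.4 kcal/mol in electronic energy above the reactant at its lowest located minimum at B3LYP-D3(BJ)/def2-SVP in the gas phase. Between the two sides it finds a -3.9 kcal/mol reaction energy in electronic energy between the separate, relaxed molecules of the two sides at B3LYP-D3(BJ)/def2-SVP in the gas phase.

Take next B3LYP/def2-SVP, which leaves out the dispersion term. This single point puts the step at a barrier of 31.9 kcal/mol in electronic energy above the reactant at its lowest located minimum at B3LYP/def2-SVP//B3LYP-D3(BJ)/def2-SVP in the gas phase. For the two sides it has a -10.6 kcal/mol reaction energy in electronic energy between the separate, relaxed molecules of the two sides at B3LYP/def2-SVP//B3LYP-D3(BJ)/def2-SVP in the gas phase. At B3LYP-D3(BJ)/def2-SVP, in electronic energy, the D3(BJ) dispersion term moves the barrier, counted from the reactant at its lowest located minimum, by 0.5 kcal/mol: the two values count as about the same.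

Then comes the basis set: B3LYP-D3(BJ)/6-31G(d) keeps the dispersion term. Here the step has a barrier of 30.7 kcal/mol in electronic energy above the reactant at its lowest located minimum at B3LYP-D3(BJ)/6-31G(d)//B3LYP-D3(BJ)/def2-SVP in the gas phase. The two sides stand at a -2.3 kcal/mol reaction energy in electronic energy between the separate, relaxed molecules of the two sides at B3LYP-D3(BJ)/6-31G(d)//B3LYP-D3(BJ)/def2-SVP in the gas phase. From B3LYP-D3(BJ)/def2-SVP to B3LYP-D3(BJ)/6-31G(d)//B3LYP-D3(BJ)/def2-SVP the barrier, counted from the reactant at its lowest located minimum, moves by 0.7 kcal/mol: the two values count as about the same; both barriers are in electronic energy in the gas phase.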